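Two bonds have to be made in `c1ccc([C:4]#[N+:5][CH2-:2])cc1.Fc1cccc([C:7]#[CH:8])c1>>Fc1cccc([C:7]2=[CH:8][CH2:2][N:5]=[C:4]2c2ccccc2)c1`: C4-C7 and C2-C8, and no bond has to be broken outright. The step drawn here, read from left to right, is a 1,3-dipolar cycloaddition of a nitrile ylide to an alkyne. The nitrile ylide `[CH2-:2][N+:5]#[C:4]c1ccccc1` is built on a chain of three heavy atoms, C4, N5 and C2, with a phenyl ring at one end. C4 carries that phenyl ring and no hydrogen, and a triple bond links it to N5. N5 is the central atom of the chain: it bears the formal positive charge and has no substituent of its own. C2 is the other end, a methylene carbon with two hydrogens and the formal negative charge, joined to N5 by a single bond. The alkyne `[CH:8]#[C:7]c1cccc(F)c1` is a terminal one. C7, its inner carbon, carries a phenyl ring with a fluorine at the meta position; C8, its outer carbon, carries one hydrogen. The drawn product fixes which end of the ylide pairs with which alkyne carbon. C4-C7 is a new bond between the two carbons that bear aryl rings, and C2-C8 is a new bond between the methylene carbon and the carbon that bears the alkyne hydrogen. C7-C8 drops from a triple to a double bond. The two new bonds close a five-membered ring in `Fc1cccc([C:7]2=[CH:8][CH2:2][N:5]=[C:4]2c2ccccc2)c1`, made up of C4, C7, C8, C2 and N5. In this neutral ring, with no formal charge left on any atom, a double bond joins C4 to N5, each of the two aryl rings stands on a ring carbon, and C2 remains a methylene carbon with its two hydrogens.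

In this class two molecules meet at the saddle point; level, geometries and harmonic frequencies: B3LYP-D3(BJ)/def2-SVP; ideal gases, 298.15 K, 1 atm each; barriers count from the separated molecules. The Gibbs free energy of activation is the electronic barrier plus the changes in zero-point energy and thermal enthalpy, plus the entropy term, which is minus the temperature times the change in entropy. 2.6 kcal/mol in electronic energy, 15.9 kcal/mol in free energy: a correction of +13.3 kcal/mol. Two molecules become one unit at the saddle point, so free motion turns into vibration: the entropy term alone comes to +13.0 kcal/mol. Four in five of 31 counted reactions of the class show a correction from +11.3 kcal/mol to +13.9 kcal/mol, median +12.4 kcal/mol; here it lies inside that range. For a further reaction of the class: its electronic barrier plus 12.4 kcal/mol, margin 1.5 kcal/mol: enough in at least four of five counted reactions. Here: 2.6 kcal/mol plus 12.4 kcal/mol makes 15.0 kcal/mol, against 15.9 kcal/mol computed: 0.9 kcal/mol apart, inside the margin.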